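`COc1cccc([C-:3]([CH:7]=[CH2:2])[N+:1](C)=[CH2:5])c1`

Let us start on the left of the board. C3 carries the formal negative charge, and three things sit on it: a phenyl ring with a methoxy group meta to C3, a vinyl group made of C7 and C2, and N1. N1 carries the formal positive charge, a methyl group and a double bond to the methylene end C5. Here is the reaction as drawn: `COc1cccc([C-:3]([CH:7]=[CH2:2])[N+:1](C)=[CH2:5])c1>>COc1cccc([C:3]2=[CH:7][CH2:2][CH2:5][N:1]2C)c1`. The product holds a five-membered ring. C5-C2 forms, N1-C5 drops to a single bond, C7-C2 drops to a single bond, and C3-C7 rises to a double bond. As drawn, from left to right, this step is a 1,5-electrocyclisation of a C-vinyl azomethine ylide.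

So we have two questions on the board. How high is the saddle point between these structures? And what happens to that number when we quote another kind of energy, another method or a surrounding medium?

We fix our terms now: what follows is electronic energy at ωB97M-V/def2-TZVP on geometries from B3LYP-D3(BJ)/def2-SVP in the gas phase wherever nothing else is named, with each barrier counted from the reactant at its lowest located minimum. The climb comes out as a 9.1 kcal/mol barrier in electronic energy above the reactant at its lowest located minimum at ωB97M-V/def2-TZVP//B3LYP-D3(BJ)/def2-SVP in the gas phase.

Now we keep the saddle point and change the kind of energy. Zero-point energy enters first, as an 8.8 kcal/mol barrier in electronic energy with zero-point energy above the reactant at its lowest located minimum at ωB97M-V/def2-TZVP//B3LYP-D3(BJ)/def2-SVP in the gas phase. Enthalpy is next, at an 8.5 kcal/mol barrier in enthalpy above the reactant at its lowest located minimum at ωB97M-V/def2-TZVP//B3LYP-D3(BJ)/def2-SVP in the gas phase. Free energy comes after that, at an 8.7 kcal/mol barrier in free energy (harmonic, 1 atm) above the reactant at its lowest located minimum at ωB97M-V/def2-TZVP//B3LYP-D3(BJ)/def2-SVP in the gas phase. A second treatment of the low modes gives a 9.1 kcal/mol barrier in free energy (low modes after Grimme, 1 atm) above the reactant at its lowest located minimum at ωB97M-V/def2-TZVP//B3LYP-D3(BJ)/def2-SVP in the gas phase. The standard state of a free energy for a dissolved species is the reference concentration at which that species is counted. Changing the reference, we reach an 8.7 kcal/mol barrier in free energy (harmonic, 1 M) above the reactant at its lowest located minimum at ωB97M-V/def2-TZVP//B3LYP-D3(BJ)/def2-SVP in the gas phase. The second treatment of the low modes then gives a 9.1 kcal/mol barrier in free energy (low modes after Grimme, 1 M) above the reactant at its lowest located minimum at ωB97M-V/def2-TZVP//B3LYP-D3(BJ)/def2-SVP in the gas phase.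

Next we hold the geometries still and change the method. With the saddle point and the minima on both sides kept as optimised at B3LYP-D3(BJ)/def2-SVP, the barrier in electronic energy above the reactant at its lowest located minimum in the gas phase comes to 10.7 kcal/mol at B3LYP-D3(BJ)/def2-SVP, 10.6 kcal/mol at B3LYP/6-31G(d), 10.4 kcal/mol at M06-2X/6-31G(d) and 9.1 kcal/mol at ωB97M-V/def2-TZVP. Written as shifts, going from B3LYP-D3(BJ)/def2-SVP to B3LYP/6-31G(d)//B3LYP-D3(BJ)/def2-SVP, in electronic energy in the gas phase, moves the barrier, counted from the reactant at its lowest located minimum, by 0.1 kcal/mol, which counts as about the same, and going from B3LYP-D3(BJ)/def2-SVP to M06-2X/6-31G(d)//B3LYP-D3(BJ)/def2-SVP, in electronic energy in the gas phase, moves the barrier, counted from the reactant at its lowest located minimum, by 0.3 kcal/mol, which counts as about the same.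

Last, we place the molecule in a continuum. We take one medium in two models: going from the gas phase to a conductor-like polarizable continuum model of acetonitrile at B3LYP-D3(BJ)/def2-SVP, in electronic energy, moves the barrier, counted from the reactant at its lowest located minimum, by 0.3 kcal/mol, which counts as about the same, and going from the gas phase to the SMD (solvation model based on density) continuum model of acetonitrile at B3LYP-D3(BJ)/def2-SVP, in electronic energy, moves the barrier, counted from the reactant at its lowest located minimum, by 0.8 kcal/mol, which counts as about the same. We take the other medium the same way: going from the gas phase to a conductor-like polarizable continuum model of toluene at B3LYP-D3(BJ)/def2-SVP, in electronic energy, moves the barrier, counted from the reactant at its lowest located minimum, by 0.1 kcal/mol, which counts as about the same, and going from the gas phase to the SMD (solvation model based on density) continuum model of toluene at B3LYP-D3(BJ)/def2-SVP, in electronic energy, moves the barrier, counted from the reactant at its lowest located minimum, by 0.4 kcal/mol, which counts as about the same.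

That leaves the far end of the step. The ring closure reaches a -41.3 kcal/mol reaction energy in electronic energy between the minima at the two ends of the path at B3LYP-D3(BJ)/def2-SVP in the gas phase. The path ends at a -48.7 kcal/mol reaction energy in electronic energy between the minima at the two ends of the path at ωB97M-V/def2-TZVP//B3LYP-D3(BJ)/def2-SVP in the gas phase.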